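`C[SiH:5](C)[CH2:3][CH:1]=[O:2]>>C[SiH:5](C)[O:2][CH:1]=[CH2:3]`

`CC(C)O[C:1](=[O:2])[CH2:3][SiH:5](C)C>>CC(C)O[C:1]([O:2][SiH:5](C)C)=[CH2:3]`

The two reactions drawn here belong to one class: read from left to right, each is a 1,3-shift of a silyl group from carbon to oxygen.

A single group separates the two structures: C1 bears a hydrogen atom in the hydrogen member and an isopropoxy group, bound through its oxygen atom, in the isopropoxy member. The hydrogen member starts from an aldehyde and the isopropoxy member from an isopropyl ester. In both reactants the silicon atom Si5 carries two methyl groups and one hydrogen atom, and it is attached to the methylene carbon C3. C3 is joined to the carbonyl carbon C1, and C1 is double-bonded to O2. The same bond changes are drawn for both reactions: Si5-O2 forms and Si5-C3 breaks, while C3-C1 rises to a double bond and C1-O2 drops to a single bond. The changed group sits on C1, the atom between C3 and O2, next to both ends of the silyl shift; C1 keeps the same three neighbours on both sides of each drawing. The hydrogen member's product is a silyl enol ether with C3 as a terminal methylene group. The isopropoxy member's product is a silyl ketene acetal, in which C1 bears both O2 and the isopropoxy oxygen.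

The level B3LYP-D3(BJ)/def2-SVP and the gas phase apply to every barrier here; gaps of 1.0 kcal/mol or less are left uncalled; either member's barrier starts from the reactant at its lowest located minimum; the geometries come from B3LYP-D3(BJ)/def2-SVP for both kinds of energy, the harmonic frequencies from the same level; the free energies are for 298.15 K, each molecule taken as an ideal gas at 1 atm. In electronic energy the barrier is 35.0 kcal/mol for the hydrogen member and 37.8 kcal/mol for the isopropoxy member; between the two lies a gap of 2.8 kcal/mol, the hydrogen member being the lower. The hydrogen member's barrier stands at 35.3 kcal/mol and the isopropoxy member's at 37.7 kcal/mol in free energy; the gap is 2.4 kcal/mol, and the lower barrier is the hydrogen member's. From electronic energy to free energy the hydrogen member's barrier moves by +0.3 kcal/mol and the isopropoxy member's by -0.1 kcal/mol; the gap between the two, counted as the isopropoxy member's barrier less the hydrogen member's, changes from +2.8 kcal/mol to +2.4 kcal/mol, by 0.4 kcal/mol. For the 196 pairs counted in this class, which 185 reactions make up, 0.4 kcal/mol is the median size of a barrier's move and 0.5 kcal/mol that of a gap's; eight of ten gaps move by 0.9 kcal/mol or less; counted over the 127 pairs whose gap is called in electronic energy: the same order in free energy in 105, the other order in none, too close to call in 22; this pair is among those counted. When a further pair of the class is taken up, the gap in free energy is estimated as the gap in electronic energy, plus or minus 0.9 kcal/mol in eight cases of ten; the barriers themselves move no further in this class: 0.4 kcal/mol in the median against 0.5 kcal/mol; these numbers leave aside how near the harmonic treatment comes to the truth. This pair's gap moves by 0.4 kcal/mol, within the allowance of 0.9 kcal/mol; the hydrogen member has the lower barrier in electronic energy and in free energy alike: the order holds.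

How often such an estimate holds was counted on some computed cases of the class; for further cases it may hold less often.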